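`O=[C:1]1[CH2:2][CH:3](C2CC2)[CH2:7]1>>O=[C:1]=[CH2:2].C1CC1[CH:3]=[CH2:7]`

`O=[C:1]1[CH2:2][CH:3](Br)[CH2:7]1>>O=[C:1]=[CH2:2].Br[CH:3]=[CH2:7]`

Taken from left to right as drawn, the one reaction is a [2+2] cycloreversion of a cyclobutanone to a ketene and an alkene and so is the other.

Shared by both: the left-hand side is one molecule, a cyclobutanone with the ring C1, C2, C3, C7 and the carbonyl oxygen on C1; the right-hand side is two molecules, the ketene built from C1 and C2 and an alkene built from C3 and C7. Gone on the right: C2-C3 and C7-C1, so the four-membered ring is open. New on the right: C2-C1 rises to a double bond, and C3-C7 rises to a double bond. The one group that changes sits on C3: a cyclopropyl group in the cyclopropyl member, a bromine atom in the bromo member. On the left, C3 is a ring carbon and one of the atoms whose bonds change, and the group stands directly on it. On the right the group is on C3 again, now an alkene carbon, so the alkene differs between the members and the ketene is identical.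

Reactants and products keep the structures optimised at B3LYP-D3(BJ)/def2-SVP, where their harmonic frequencies are computed as well; two reaction energies within 1.0 kcal/mol of each other are too close to call; otherwise the more negative one is named as the lower; one definition serves both members: right-hand side less left-hand side, taken between the separate, relaxed molecules of the two sides; the reaction energies compared come from the single level B3LYP-D3(BJ)/def2-SVP, for the gas phase; free energy is meant at 298.15 K, with each molecule as an ideal gas at 1 atm; where one molecule becomes two, vibration is traded for the free motion of a further molecule, and the entropy so gained puts the reaction energy in free energy below the electronic one.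

The cyclopropyl member has a reaction energy of 25.6 kcal/mol in electronic energy, the bromo member one of 27.7 kcal/mol: the cyclopropyl member is lower in reaction energy by 2.1 kcal/mol.

In free energy, 9.5 kcal/mol is computed as the reaction energy of the cyclopropyl member, 11.5 kcal/mol as that of the bromo member: a difference of 2.0 kcal/mol, and the cyclopropyl member lies lower.

The difference, the bromo member's reaction energy less the cyclopropyl member's, is what a formal exchange would cost or give: the bromo member's reaction forwards together with the cyclopropyl member's backwards.

As the kind of energy changes, the cyclopropyl member's reaction energy shifts by -16.1 kcal/mol, the bromo member's by -16.2 kcal/mol; the difference between the two changes by 0.1 kcal/mol, from +2.1 kcal/mol to +2.0 kcal/mol.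

From 48 reactions of this class 49 pairs were formed and counted: a reaction energy shifts by 16.2 kcal/mol in the median, a difference by 0.4 kcal/mol (sizes only); eight in ten differences change by 0.7 kcal/mol at most; ranking is possible in electronic energy for 38 pairs: in free energy the ranking comes out the same in 38, opposite in none, too close to call in none; that count includes this pair.

On a further pair from this class, take the difference in free energy to be its value in electronic energy: within 0.7 kcal/mol of that value eight times out of ten; the lower member stays the lower in 38 of 38 pairs that can be ranked; one reaction energy alone shifts by 16.2 kcal/mol in the median, at least double the 0.4 kcal/mol of a difference; the accuracy of the harmonic treatment is not what these counts test.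

Carried over unchanged, this pair's difference would be off by 0.1 kcal/mol, within the 0.7 kcal/mol allowed; in electronic energy as in free energy, the lower reaction energy belongs to the cyclopropyl member.

How often such an estimate holds was counted on some computed cases of the class; for further cases it may hold less often.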